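Let us put the step on the board: `c1(N)nc[n:3]c2cc([C@@H]3N[C@@H]([C@@H](O)[C@H]3O)CO)[nH]c21.c1(ccc(cc1)F)[CH2:9][Br:8]>>c1c(F)ccc([CH2:9][n+:3]2c3c([nH]c([C@H]4[C@H](O)[C@@H]([C@H](N4)CO)O)c3)c(N)nc2)c1.[Br-:8]`. The bond N3-C9 has to form and the bond C9-Br8 has to break. As drawn, the step is a halide displacement at carbon by the ring nitrogen of a pyridine-type ring. Reading the two sides, N3 is a ring nitrogen bearing no hydrogen in the substrate and carries a formal positive charge in the product. C9 is the methylene carbon of the fluorobenzyl bromide, and Br8 appears on the right as bromide with a negative charge.

We all say "the barrier" for this step, so let us ask what that word covers. There is one saddle point here, but how many numbers belong to it? Which kind of energy are we quoting, and where does the count begin? How far apart do the answers lie?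

Let us fix our terms for the first number: barriers count from the separate molecules, as gas-phase electronic energy, except where stated. Both geometries and energies stem from OrbMol v2, a neural network potential. For this step we then write down a barrier of 19.4 kcal/mol, in electronic energy, above the isolated molecules. The path began from one initial conformer.

The bare electronic energy is our first entry, and the next one on our board is free energy, with the low modes treated after Grimme. That treatment counts each vibration as something between a plain oscillator and a free rotor, and the softer the vibration, the closer to the rotor. The same saddle point now carries a barrier of 33.7 kcal/mol, in free energy (298 K and 1 atm, low modes treated after Grimme), above the separate molecules. The barrier from the separate molecules climbs by 14.3 kcal/mol when free energy replaces electronic energy.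

Now we come to the other question, where the count begins. In electronic energy the calculation places a barrier of 29.2 kcal/mol, in electronic energy, above the two partners' complex. The electronic barrier is 9.8 kcal/mol higher from the complex of the two partners than from the separated molecules. In free energy, the same saddle point carries a barrier of 29.3 kcal/mol, in free energy, above the complex of the two partners. The potential stands in for ωB97M-V in def2-TZVPD.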